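`Br[c:9]1[cH:2][cH:3]o[cH:1]1.C1CC1[CH:6]=[O:8]`

Bromine sits on C9, directly next to the reacting carbon C1, and a cyclopropyl group sits on the reacting carbon C6. The other reacting carbons, C2 and C3, carry one hydrogen each, as do C1 and C6.

Now the two molecules. The first, `Brc1ccoc1`, is a furan, labelled `Br[c:9]1[cH:2][cH:3]o[cH:1]1`. Its five-membered ring has the ring oxygen flanked by C1 and C3. Walking round from C1, you meet C9 with the bromine, then C2, then C3, and then you are back at the ring oxygen. The second, `O=CC1CC1`, is an aldehyde, labelled `C1CC1[CH:6]=[O:8]`. Its carbonyl carbon C6 is double-bonded to O8 and also holds the cyclopropyl group and one hydrogen.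

The whole reaction, with labels: `Br[c:9]1[cH:2][cH:3]o[cH:1]1.C1CC1[CH:6]=[O:8]>>Br[C:9]1=[CH:2][C@H:3]2O[C@@H:1]1[C@H:6](C1CC1)[O:8]2`.

At the reacting atoms, C1 of the furan joins C6 of the aldehyde in the new carbon-carbon bond C1-C6, and C3 joins O8 in the new carbon-oxygen bond C3-O8. So two bonds form, and none breaks. C1-C9, C2-C3 and C6-O8 each drop to a single bond, and C9-C2 rises to a double bond. At the transition state, on the exo path, the reacting atoms form a ring of six atoms.

The product is `BrC1=C[C@H]2O[C@@H]1[C@H](C1CC1)O2`, labelled `Br[C:9]1=[CH:2][C@H:3]2O[C@@H:1]1[C@H:6](C1CC1)[O:8]2`. It is a bicycle with C1 and C3 as bridgeheads. Three bridges link them: the old ring oxygen alone, the pair C9 and C2, and the pair C6 and O8. The bromine stays on C9, now an alkene carbon beside the bridgehead C1. The cyclopropyl group stays on C6, now a saturated carbon bonded to C1 and O8 and still holding its hydrogen. C3 ends up carrying two oxygens, the old ring oxygen and O8.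

As drawn, this reaction is a hetero-Diels-Alder reaction of a diene with a heterodienophile; a card of that class is counted over 32 such reactions that we have computed ourselves, each with a path that joins its two ends; all of them are computed here along the path that takes the exo approach, and pair a furan with an aliphatic aldehyde. At ωB97M-V/def2-TZVP//B3LYP-D3(BJ)/def2-SVP in the gas phase, all energies are electronic; a barrier counts from the separated molecules. The card's median barrier is 26.4 kcal/mol, and eight of ten of its barriers lie between 15.7 kcal/mol and 29.3 kcal/mol. Tried on its own members, each left out in turn, the median of the others misses the calculated barrier by 4.7 kcal/mol on the mean; 38% of these estimates lie within two kcal/mol. Made without this reaction, the estimate is 26.3 kcal/mol. Computed for this reaction itself, the barrier is 26.5 kcal/mol. Against the card's middle eight tenths this barrier lies inside the span. The estimate is 0.2 kcal/mol too low; this miss is smaller than the card's mean error, 4.7 kcal/mol. At the saddle point, for C1-C6 eight of ten of the card's reactions have 1.82 Å to 1.96 Å, the card estimates 1.87 Å, and the calculation gives 1.86 Å; for C3-O8 eight of ten of the card's reactions have 1.90 Å to 2.10 Å, the card estimates 2.01 Å, and the calculation gives 2.00 Å. As judged by how far its bonds have changed, the saddle point is central.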